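How high is the barrier when a cobalt hydride holding an alkene side-on turns into its alkyl? The case under discussion is this step: `[CoH:6]<-1(<-[CH:5](=[CH2:4]1)CSC1C(=O)C=C(NCCN2C(NCC2)=O)C(=O)C=1)(<-[C-:3]#[O+])(<-[P:1](C)(C)C)<-[C-]#[O+]>>[Co:6](<-[C-:3]#[O+])(<-[P:1](C)(C)C)(<-[C-]#[O+])[CH2:4][CH2:5]CSC1=CC(C(=CC1=O)NCCN1C(=O)NCC1)=O`

In kind, the step is an insertion of an alkene into a cobalt-hydrogen bond that gives the linear alkyl. The alkene is C4-C5, and C5 carries a methylene group joined through sulfur to a quinone ring, whose amino side chain ends in a cyclic urea. In the starting complex Co6 carries trimethylphosphine and two carbon monoxide ligands. H6 and the alkene fill the remaining places on the metal. In the drawn end, C4 is the carbon bonded to Co6, and the former H6 sits on C5. C5-H6 forms while Co6-H6 and Co6-C5 turn into an agostic contact. The quinone and the cyclic urea stay as drawn throughout the step.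

Behind geometries and energies stands OrbMol v2 (a neural network potential); OrbMol v2 approximates ωB97M-V/def2-TZVPD, and a small network taught at that level on like steps corrected both geometries and energies. The drawing leaves several matters open. Which ligand stands beside H6, and does it keep that place? On Co6, P1 starts beside H6, and at the end it still stands beside H6. How does the alkene stand against the bond from Co6 to H6? The alkene starts turned across the bond from Co6 to H6 and has not fully lined up at the saddle point. Does the metal let go of H6 once the alkyl has formed? At the end H6 and C5 are held by Co6 in an agostic contact, which the drawing does not show. Which spin state applies, and how many ligand arrangements enter the account? All three points were computed as singlets, and one arrangement of the ligands was computed.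

The shape comes next. How far has the new bond formed at the saddle point? At the transition state C5-H6 is 1.62 Å, in the product form 1.17 Å. Does the hydrogen leave the metal early or late? Co6-H6 is 1.47 Å in the reactant form, 1.50 Å at the saddle point and 1.74 Å in the product form. Does C5 follow it away from the metal? Co6-C5 is 2.04 Å in the reactant form, 2.08 Å in the transition structure and 2.21 Å in the product form. What becomes of the alkene bond itself? C5-C4 is 1.40 Å in the reactant form, 1.42 Å at the saddle and 1.50 Å in the product form. How does C4 settle on the metal? Co6-C4 passes from 2.02 Å at the saddle point to 1.95 Å in the product form. Does the carbon monoxide ligand bonded through C3 respond? Co6-C3 runs from 1.81 Å through 1.77 Å at the saddle to 1.76 Å. What angles frame the moving hydrogen? At the saddle point the angle C4-Co6-H6 comes to 85°, and the angle Co6-H6-C5 measures 84° at the transition state.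

What, then, does the climb cost, and where does the step end?

Barriers count from the starting form, as gas-phase electronic energy. The step carries a barrier that comes to 12.0 kcal/mol. One starting conformer stands behind the barrier. The end lies 3.5 kcal/mol above the start. Zero-point energy is left out of the electronic energies, and a hydrogen moves in this step. No other reactive group of the molecule was tried. This is one step of the cycle, from a complex treated as formed. The calculation did not choose which carbon ends on cobalt; the drawing set it.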